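`C[BH-:8](C)[O+:1]=[CH:5]C1CC1`

In the reactant, B8 carries two methyl groups and H8 and bears a formal negative charge, while its neighbour O1, formally positive, is double-bonded to C5, which bears one hydrogen and a cyclopropyl group: `C[BH-:8](C)[O+:1]=[CH:5]C1CC1>>C[B:8](C)[O:1][CH2:5]C1CC1`. The step drawn here, read from left to right, is a hydride shift from boron to carbon in the Lewis adduct of a borane and a carbonyl compound. The left side is the adduct of dimethylborane and cyclopropanecarbaldehyde, and the right side is the cyclopropylmethyl ester of dimethylborinic acid. H8 passes from B8 to C5: the new bond H8-C5 forms and B8-H8 breaks. C5-O1 drops to a single bond. In the product, C5 is a methylene carbon joined to the former H8, a second hydrogen, the cyclopropyl group and O1. B8 has three bonds, to the two methyl groups and to O1, and neither B8 nor O1 bears a formal charge. Every barrier here is an electronic energy at B3LYP-D3(BJ)/def2-SVP; each barrier stands above the reactant at its lowest located minimum; the structures are the gas-phase ones throughout, and a solvent model is laid on them in single-point calculations. This step has a barrier of 13.6 kcal/mol in the gas phase and one of 15.1 kcal/mol in a conductor-like polarizable continuum model of toluene: the change of medium shifts the barrier by +1.5 kcal/mol. Taking the 257 counted steps of the class together, the shift of the barrier has +1.5 kcal/mol as its median and +1.1 kcal/mol to +1.9 kcal/mol as the span of eight in ten; this step, itself counted, lies within that span. When a further step of the class is taken up, the class's rule gives that step's barrier in the conductor-like model of toluene as the one in the gas phase plus 1.5 kcal/mol; the margin that goes with the estimate is 0.4 kcal/mol (so far does the span reach from its median); such a margin leaves the continuum model's own error aside. Put to this step, the rule gives 13.6 kcal/mol plus 1.5 kcal/mol, or 15.1 kcal/mol: to the tenth the barrier computed in the conductor-like model of toluene; the barrier in the gas phase, left as it is, lies 1.5 kcal/mol from the value computed in the conductor-like model of toluene.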